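`C[S@@:8](=[O:1])[C@H:3]1CC[CH2:5]1`

H5-O1 has to be made, and H5-C5 and C3-S8 have to be broken, in `C[S@@:8](=[O:1])[C@H:3]1CC[CH2:5]1>>C[S:8][OH:1].C1C[CH:5]=[CH:3]1`. As drawn, from left to right, this step is a sulfoxide syn elimination. The reactant `C[S@@](=O)C1CCC1` is a methyl cyclobutyl sulfoxide, and every species is drawn neutral, with no formal charge. Its sulfur, S8, is a stereocentre as drawn and bears three groups: a methyl group, the doubly bonded oxygen O1 and the ring carbon C3. The ring is a cyclobutane, four carbons as drawn. C3 is bonded to S8, to C5, to a ring methylene carbon and to one hydrogen. C5, its direct neighbour in the ring, is itself a methylene carbon and bears H5 and another hydrogen. The atoms O1, S8, C3, C5 and H5 lie along one unbroken chain of bonds in the reactant, with O1 at one end and H5 at the other. Hydrogen H5 passes from one end of that chain to the other. In the same step, C3-S8 breaks and C5-C3 rises to a double bond. One molecule gives two. One product, `C[S:8][OH:1]`, is methanesulfenic acid: S8 still bears its methyl group, and O1, drawn with a single bond to S8, now bears H5. The other, `[CH:5]1=[CH:3]CC1`, is cyclobutene, whose ring stays closed. Its C5-C3 double bond is new, and C3 and C5 each bear one hydrogen. The methyl group and the two unlabelled ring methylene carbons take no part in any bond change as drawn. Geometries from B3LYP-D3(BJ)/def2-SVP; on them electronic energies in the gas phase, barriers from the reactant at its lowest located minimum. This step's barrier is 38.2 kcal/mol at M06-2X/def2-TZVP and 39.8 kcal/mol at ωB97M-V/def2-TZVP: it moves by +1.6 kcal/mol. Among the 35 steps of its class computed alike the median move is +1.6 kcal/mol; between +1.1 kcal/mol and +1.9 kcal/mol lie eight of ten: this step lies inside that span. A next step of this class computed alike: its barrier at M06-2X/def2-TZVP plus the class's median, give or take 0.5 kcal/mol, is what to expect at ωB97M-V/def2-TZVP: it held in eight of ten or more of these steps. For this step the sum is 39.8 kcal/mol and the barrier at ωB97M-V/def2-TZVP 39.8 kcal/mol: 0.0 kcal/mol apart, within the allowance; with nothing added the two barriers lie 1.6 kcal/mol apart; this step is itself among the 35 steps counted.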